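`O=C1CC[N+:9](=[CH2:2])[N-:7]1.Fc1c(F)c(F)c([C:3]#[CH:4])c(F)c1F>>O=C1CC[N:9]2[CH2:2][C:3](c3c(F)c(F)c(F)c(F)c3F)=[CH:4][N:7]12`

`O=C1CC[N+:9](=[CH2:2])[N-:7]1.Fc1ccccc1[C:3]#[CH:4]>>O=C1CC[N:9]2[CH2:2][C:3](c3ccccc3F)=[CH:4][N:7]12`

As drawn, from left to right, either reaction is a 1,3-dipolar cycloaddition of an azomethine imine to an alkyne.

Both the pentafluorophenyl member and the 2-fluorophenyl member start from one and the same azomethine imine. This molecule is built on a ring of five atoms: a carbonyl carbon, two methylene carbons and two nitrogens. The ring nitrogen N9 carries the formal positive charge and a double bond to the exocyclic methylene carbon C2. Its neighbour N7 carries the formal negative charge and is bonded to the carbonyl carbon. The partner in each member is a terminal alkyne, with an aryl group on C3 and hydrogen on C4. In both reactions C2-C3 forms and N7-C4 forms, and no bond breaks. C2-N9 drops to a single bond, and C3-C4 drops to a double bond. The one group that is changed is the aryl group, and it stands directly on C3, an atom that gains a bond. In the pentafluorophenyl member, this ring bears fluorine on all five of its free positions. In the 2-fluorophenyl member, it bears one fluorine, on a ring carbon next to the one bonded to C3, and hydrogen on the other four. Each product is a neutral bicycle of two five-membered rings sharing the nitrogen-nitrogen bond. Its new ring holds the double bond C3-C4, with the aryl group on C3.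

The numbers compared are barriers at B3LYP-D3(BJ)/def2-SVP in the gas phase; which barrier is the lower is said only for gaps over 1.0 kcal/mol; the two barriers have the same kind of zero: the separated molecules; the geometries come from B3LYP-D3(BJ)/def2-SVP for both kinds of energy, the harmonic frequencies from the same level; 298.15 K and 1 atm, ideal gas, are the conditions of the free energies; at the saddle point the two molecules move as one: of two molecules' translation and rotation only one molecule's is left, and the free energy counts that loss where the electronic energy does not.

The barriers in electronic energy are 3.2 kcal/mol for the pentafluorophenyl member and 3.9 kcal/mol for the 2-fluorophenyl member, a gap of 0.7 kcal/mol: too close to call.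

In free energy one finds a barrier of 17.0 kcal/mol for the pentafluorophenyl member and of 18.7 kcal/mol for the 2-fluorophenyl member: the two lie 1.7 kcal/mol apart, and the pentafluorophenyl member has the lower barrier.

Between electronic energy and free energy the two barriers move by +13.8 kcal/mol (the pentafluorophenyl member) and +14.8 kcal/mol (the 2-fluorophenyl member): the gap (the 2-fluorophenyl member's barrier less the pentafluorophenyl member's) goes from +0.7 kcal/mol to +1.7 kcal/mol and so moves by 1.0 kcal/mol.

Across 147 counted pairs of 168 reactions in this class, the same change of the kind of energy moves a barrier by 13.7 kcal/mol in the median and a pair's gap by 0.6 kcal/mol, sizes without sign; eight of ten gaps move by 1.0 kcal/mol or less; where the gap is called in electronic energy, in 103 pairs, the order holds in free energy in 92, turns in none and is too close to call in 11; this pair is one of those counted.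

Should a further pair of this class come up, the estimate of the gap in free energy is the gap in electronic energy, to within 1.0 kcal/mol in eight cases of ten; against a gap's 0.6 kcal/mol, a barrier's own median move is 13.7 kcal/mol: twice as much or more; what is counted is what the change of the kind of energy does to a pair's gap, not the error of the harmonic treatment.

The gap of this pair moves by 1.0 kcal/mol, which lies within the 1.0 kcal/mol that covers eight cases of ten; the order of the two is too close to call in electronic energy and called in free energy, with the pentafluorophenyl member the lower.

How often such an estimate holds was counted on some computed cases of the class; for further cases it may hold less often.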